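`C[CH:8]=[O:4].C[CH:1](C)[CH:3]=O`

Both reactions use the same partner, `C[CH:1](C)[CH:3]=O`, and the same set of bond changes. C1-C3 breaks, C1-C8 forms, C3-O4 forms, and C8-O4 drops to a single bond. The reacting atoms form a ring of four atoms at the transition state.

What differs is the other partner: `C[CH:8]=[O:4]` in the hydrogen member, `C[C:8](N)=[O:4]` in the amino member. The hydrogen on C8 is replaced by an amino group, and C8 is an atom that gains a bond in this step. How high is the barrier with each group on C8?

Barriers are counted from the complex of the two partners; unless something else is named they are given in electronic energy, in the gas phase, at ωB97M-V/def2-TZVP//B3LYP-D3(BJ)/def2-SVP. In the calculation, from the hydrogen member to the amino member the barrier in electronic energy above the complex of the two partners at ωB97M-V/def2-TZVP//B3LYP-D3(BJ)/def2-SVP in the gas phase goes up by 2.4 kcal/mol, from 74.9 kcal/mol to 77.3 kcal/mol.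

What do the two transition states look like? Bond orders are Wiberg bond orders in the IAO basis and charges are IAO charges, at B3LYP-D3(BJ)/def2-SVP. The bond to ask about next is C1-C8, the new bond at the atom that carries the group. C1-C8 at the transition state of the hydrogen member, 2.30 Å, is shorter than that bond at the transition state of the amino member, 2.43 Å.

O4 is bonded to C8, and it is one end of the other new bond. How long is C3-O4 in each member? C3-O4 at the transition state of the amino member, 1.54 Å, is shorter than that bond at the transition state of the hydrogen member, 1.71 Å. Inside the amino member, how do the two new bonds stand against each other? C3-O4 is further along than C1-C8 at the transition state of the amino member.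

What charges sit on the two ends of C1-C8? The charge on C8 at the transition state of the hydrogen member, 0.24 e, is more negative than that at the transition state of the amino member, 0.42 e. At the other end of that bond, the charge on C1 at the transition state of the hydrogen member, -0.19 e, is more positive than that at the transition state of the amino member, -0.26 e. And on C3 and O4? The charge on C3 at the transition state of the hydrogen member, 0.33 e, and that at the transition state of the amino member, 0.34 e, are about the same, and the charge on O4 at the transition state of the amino member, -0.41 e, is more positive than that at the transition state of the hydrogen member, -0.44 e.

Where on the path does each transition state sit? The transition state is central in both members.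

Where does each step end? The reaction energy in electronic energy between the minima at the two ends of the path at ωB97M-V/def2-TZVP//B3LYP-D3(BJ)/def2-SVP in the gas phase for the hydrogen member, -20.5 kcal/mol, is lower than that for the amino member, 1.8 kcal/mol.

That leaves the bond that breaks. How long is C1-C3 at each transition state? C1-C3 at the transition state of the hydrogen member, 2.06 Å, is shorter than that bond at the transition state of the amino member, 2.13 Å. In the amino member, how does C1-C3 compare with the two new bonds? C1-C3 and C3-O4 are about equally far along at the transition state of the amino member, and at the transition state of the amino member, C1-C8 is less advanced than C1-C3.

Does the barrier go along with the C1-C3 distance at the transition state?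

In this pair the lower barrier in electronic energy above the complex of the two partners at ωB97M-V/def2-TZVP//B3LYP-D3(BJ)/def2-SVP in the gas phase goes with the shorter C1-C3 distance at the transition state.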